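Read the groups off the drawing with me: `O=[C:2]1[CH2:7][C@:5](C2CCCC2)(C(F)(F)F)[O:4]1>>O=[C:2]=[O:4].FC(F)(F)[C:5](C1CCCC1)=[CH2:7]`. The step drawn here, read from left to right, is a loss of carbon dioxide from a beta-lactone ([2+2] cycloreversion to an alkene). What sits on the reacting atoms? C5 carries a trifluoromethyl group and a cyclopentyl group, and the drawing marks it as a stereocentre. C7 is a methylene carbon with its two hydrogens. C2 is the carbonyl carbon, and O4 is the ring oxygen that joins C2 to C5. What is the molecule on the left? It is `O=[C:2]1[CH2:7][C@:5](C2CCCC2)(C(F)(F)F)[O:4]1`, a single molecule with a four-membered ring of three carbons and one oxygen. And on the right? You find two molecules: carbon dioxide, `O=[C:2]=[O:4]`, and the alkene `[CH2:7]=[C:5](C1CCCC1)C(F)(F)F`. Which bonds are gone? C7-C2 breaks, and C5-O4 breaks. What replaces them? C7-C5 rises to a double bond, and C7 is now the methylene end of the alkene. In that alkene C5 is a doubly bonded carbon, and its stereocentre is gone. O4-C2 rises to a double bond as well, and C2, O4 and the carbonyl oxygen make up the carbon dioxide. The class is one in which one molecule becomes two; each reaction energy is the difference between the separate, relaxed molecules of the two sides: what the product side has, less what the reactant side has; energies, geometries and harmonic frequencies alike come from B3LYP-D3(BJ)/def2-SVP, gas phase. The correction of this step is -2.6 kcal/mol: its reaction energy is -7.9 kcal/mol in electronic energy and -10.5 kcal/mol with zero-point energy. The correction is a change in zero-point energy, the energy that every vibration keeps even at absolute zero: two molecules made from one have fewer vibrations together than the one had. For the 8,144 computed steps of whatever class in which one molecule becomes two, the largest with 24 non-hydrogen atoms, the corrections centre on a median of -3.8 kcal/mol, with four in five between -5.0 kcal/mol and -2.4 kcal/mol; for a step whose class is not counted, that gives: electronic reaction energy less 3.8 kcal/mol, margin 1.4 kcal/mol. For the 172 steps counted in this class alone the correction has a median of -2.6 kcal/mol and spans -3.2 kcal/mol to -2.3 kcal/mol in four cases of five; this step lies inside that range. The class's rule gives a further step's reaction energy with zero-point energy as its electronic reaction energy less 2.6 kcal/mol, give or take 0.6 kcal/mol (how far that range reaches from its median); it is the correction's spread that the margin measures: how accurate the reaction energy is at this level is another matter. Worked on this step, the rule by the count of molecules gives -11.7 kcal/mol; computed: -10.5 kcal/mol; 1.2 kcal/mol apart, inside the count's margin of 1.4 kcal/mol. The class's rule on this step: -7.9 kcal/mol less 2.6 kcal/mol gives -10.5 kcal/mol, which is the computed value to the tenth; here the class's rule comes nearer.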